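The bonds that have to be made and broken can be read from the two structures of this step, `N#CC[C@@H:9]1[CH2:5][CH:2]=[N:6]1>>N#CC/[CH:9]=[N:6]/[CH:2]=[CH2:5]`. The step drawn here, read from left to right, is a four-electron ring opening of a 1-azetine.

The reactant, `N#CC[C@@H:9]1[CH2:5][CH:2]=[N:6]1`, is a four-membered ring. Its ring atoms run from C9 to C5, on to C2, on to N6 and back to C9. Within the ring, C2 and N6 share a double bond, and the remaining ring bonds are single. The product, `[CH2:5]=[CH:2]/[N:6]=[CH:9]/CC#N`, is an open chain: C5 stands at one end as a methylene carbon doubly bonded to C2, C2 is singly bonded to N6, and N6 is doubly bonded to C9, which carries the side chain. The two structures are isomers, both neutral, with no formal charge on any atom.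

Read from left to right, the account of the bonds is short. C5-C9 breaks, and it is the one bond lost between the two structures. No new bond forms between atoms that are unconnected in the reactant. The other changes are changes of order among atoms already joined. C5-C2 rises to a double bond. N6-C9 rises to a double bond. C2-N6 drops to a single bond. The sequence of atoms C5, C2, N6, C9 is the same on both sides; what differs is that the two ends of this sequence are joined in the reactant and apart in the product. No hydrogen changes its atom: C5 has two on both sides, C2 has one, C9 has one, and N6 has none.

Of the labelled atoms, C9 alone bears a group other than hydrogen. That group is a cyanomethyl group, a methylene carbon carrying the cyano group, which places the cyano group one carbon away from C9. C5, the other end of the breaking bond, bears hydrogens alone. C9 is drawn as a stereocentre in the reactant; in the product it is a doubly bonded carbon, with the cyanomethyl group still on it. The triple bond of the cyano group is drawn alike on both sides.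

Energies are electronic, at B3LYP-D3(BJ)/def2-SVP in the gas phase, counted from the minimum at the reactant end of the path; how far a bond has come means the share made of its change in Wiberg bond order between the path's two ends. The step has a barrier of 32.9 kcal/mol and a reaction energy of -6.5 kcal/mol. The saddle point has C5-C9 at 2.10 Å (bond order 0.59). At the saddle point the breaking bond has come 44% of its way; its class, 284 steps computed alike, has a median of 46%, with eight of ten from 44% to 50%: this step lies at the lower edge of that span, within a point of its end. These steps split at their median reaction energy, -6.2 kcal/mol: the more downhill half has its saddle points at a median of 45%, the other half at 47%: in this class the bonds have come less far at the saddle points of the more downhill steps; this step is of the more downhill half. Taken class by class, 87 classes computed alike: the classes' saddle points lie at a median of 27% in the third with the most downhill median reaction energies (-107.9 kcal/mol to -31.5 kcal/mol), 39% in the middle third, 51% in the third at the uphill end (-9.5 kcal/mol to +39.7 kcal/mol); this step's class, at -6.2 kcal/mol, belongs to the last third; for related steps textbooks know this direction, the more downhill the earlier the saddle point, as the Hammond postulate. Eight of ten or more of the steps of this step's class keep within 4 points of its median; allow for as much on a next step of the class; less far the more downhill that next step is.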